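`C[c:6]1nc[cH:9][n:7][n:4]1.CC(C)[C:8]#[CH:3]`

A methyl group is attached to C6 of the six-membered ring of `C[c:6]1nc[cH:9][n:7][n:4]1`, which holds three nitrogen atoms, and a hydrogen is attached to C9. The ring neighbours of C6 are N4 and the unlabelled nitrogen, and those of C9 are N7 and an unlabelled carbon bearing a hydrogen. N4 and N7 are bonded to each other and bear no substituent. In the alkyne `CC(C)[C:8]#[CH:3]`, C8 bears an isopropyl group and the terminal carbon C3 bears a hydrogen. The step as drawn is `C[c:6]1nc[cH:9][n:7][n:4]1.CC(C)[C:8]#[CH:3]>>CC(C)[c:8]1[cH:9]cn[c:6](C)[cH:3]1.[N:7]#[N:4]`. As drawn, from left to right, this step is a Diels-Alder reaction of a triazine or pyridazine with an alkyne in which dinitrogen leaves in the same kinetic step. From the saddle point the path followed at this level leads down to the aromatic ring and dinitrogen and passes the bicyclic adduct's geometry without stopping at a minimum. Two bonds form: C6-C3 joins the terminal alkyne carbon to the methyl-bearing ring carbon, and C9-C8 joins the isopropyl-bearing alkyne carbon to the other reacting ring carbon. Two bonds break, C6-N4 and N7-C9, and N4 and N7 leave as `N#N`. The new ring is the pyridine `C[c:6]1[cH:3][c:8](C(C)C)[cH:9]cn1`, in which C3, bearing its hydrogen, lies between C6, bearing the methyl group, and C8, bearing the isopropyl group. Counted from the separated molecules: electronic energies, gas phase, geometries from B3LYP-D3(BJ)/def2-SVP throughout. 29.2 kcal/mol at B3LYP/def2-SVP, 19.7 kcal/mol at B3LYP-D3(BJ)/def2-SVP: this step's barrier moves by -9.5 kcal/mol between the two. For that change the class's median is -10.0 kcal/mol over 296 steps computed alike; eight of ten lie between -11.9 kcal/mol and -8.5 kcal/mol; this step lies inside that span. A next step of this class computed alike: its barrier at B3LYP/def2-SVP plus the class's median, give or take 1.9 kcal/mol, is what to expect at B3LYP-D3(BJ)/def2-SVP: it held in eight of ten or more of these steps. Left as they are, this step's two barriers are 9.5 kcal/mol apart; the sum with the median, 19.2 kcal/mol, is 0.5 kcal/mol off, within the allowance. The 296 steps counted include this step.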